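The bonds to make and break in `C[C@@H](c1ccc(Cl)cc1)[CH:8]=[O+:6][BH-:5](C)C>>C[C@@H](c1ccc(Cl)cc1)[CH2:8][O:6][B:5](C)C`: H5-C8 has to form, B5-H5 has to break, and C8-O6 drops to a single bond. As drawn, from left to right, this step is a hydride shift from boron to carbon in the Lewis adduct of a borane and a carbonyl compound.

Start with the reactant, `C[BH-:5](C)[O+:6]=[CH:8][C@@H](C)c1ccc(Cl)cc1`, one molecule with all the reacting atoms already joined in a chain. B5 carries four groups as drawn: two methyl groups, H5 and O6, along with a formal negative charge. O6 carries the matching formal positive charge, a double bond to C8 and a single bond to B5. C8 is the carbon of the carbonyl compound. Besides O6, it bears a hydrogen of its own, which takes no part in the bond changes, and one carbon neighbour. That neighbour is a stereocentre bearing a methyl group, a hydrogen and a phenyl ring with chlorine para to the attachment. B5 and C8 are both bonded to O6, and H5 has to pass from B5 to C8, the two atoms on either side of O6. B5-O6 is drawn as a single bond on both sides of the arrow. The methyl groups on B5 and the stereocentre with its ring appear unchanged on the right.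

New in the product, `C[B:5](C)[O:6][CH2:8][C@@H](C)c1ccc(Cl)cc1`: the H5-C8 bond, which makes C8 a methylene carbon, and a three-coordinate B5 holding two methyl groups and O6. The formal charges are gone, and O6 is a neutral oxygen between B5 and C8.

Barriers from the reactant at its lowest located minimum, in electronic energy, in the gas phase, on geometries optimised at B3LYP-D3(BJ)/def2-SVP. This step's barrier is 13.7 kcal/mol at B3LYP/def2-SVP and 12.4 kcal/mol at B3LYP-D3(BJ)/def2-SVP: it moves by -1.3 kcal/mol. For that change the class's median is -1.0 kcal/mol over 30 steps computed alike; eight of ten lie between -1.8 kcal/mol and -0.7 kcal/mol; this step lies inside that span. A next step of this class computed alike: its barrier at B3LYP/def2-SVP plus the class's median, give or take 0.8 kcal/mol, is what to expect at B3LYP-D3(BJ)/def2-SVP: it held in eight of ten or more of these steps. Held against this step: the sum, 12.7 kcal/mol, lies 0.3 kcal/mol from the barrier at B3LYP-D3(BJ)/def2-SVP, 12.4 kcal/mol: inside the allowance.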